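Let us begin with what the forecaster could see, and what it could not. It had the structures, the bonds that change, the level and the medium, and it had no number from the calculation. You start from the same place, so here is the step: `C[C@H:2]1[CH:1]=[C:4](F)[CH2:7][S:9]1(=O)=O>>C/[CH:2]=[CH:1]\[C:4](F)=[CH2:7].O=[S:9]=O`. Read the left side with me. Which ring is this? It is a five-membered ring. S9 carries two oxygens and is joined to both C2 and C7. C2 bears a methyl group, C4 bears a fluorine, and C1 and C4 share the double bond of the ring. On the right stand the open diene, with its methyl group and its fluorine, and sulfur dioxide. The step drawn here, read from left to right, is a cheletropic loss of sulfur dioxide from a 3-sulfolene to a diene. What has to happen? C2-S9 breaks and C7-S9 breaks. C2-C1 rises to a double bond, C4-C7 rises to a double bond, and C1-C4 drops to a single bond.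

What would someone expect from that alone? The forecaster reasoned that both carbon-sulfur bonds would have to loosen in one concerted event, and it expected the barrier to come from that joint loosening. In the drawn product, the methyl group is cis to C4 across the new double bond. The forecaster expected that methyl group to swing inward past the other end of the forming diene, and it reasoned that this motion should push the barrier up. And the lengths? The forecaster reasoned that the methyl-bearing C2 should carry the developing radical-like character better, and it expected C2-S9 to be the longer of the two breaking bonds at the saddle point. The fluorine on C4 was thought to change little in C7-S9. And the look of the transition state? The forecaster judged that each bond should have stretched to a point between its start and full separation, and it concluded that the saddle point would be central.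

Now open the calculation. What does the path look like? The path has a single stage, and the saddle point on it carries a single imaginary frequency of 335i cm-1.

How high is that saddle point? You need the ground rules before any energy. Unless something else is named, an energy here is a free energy (harmonic, 1 M) at ωB97M-V/def2-TZVP on geometries from B3LYP-D3(BJ)/def2-SVP in the gas phase, and a barrier is counted from the minimum at the reactant end of the path. The climb for this step comes out as a 33.2 kcal/mol barrier in free energy (harmonic, 1 M) above the minimum at the reactant end of the path at ωB97M-V/def2-TZVP//B3LYP-D3(BJ)/def2-SVP in the gas phase. The blind forecast of 36.0 kcal/mol for the barrier in free energy (harmonic, 1 M) above the minimum at the reactant end of the path at ωB97M-V/def2-TZVP//B3LYP-D3(BJ)/def2-SVP in the gas phase lies 2.8 kcal/mol over the calculated value. And the far end of the path? Here the calculation has a reaction energy in free energy (harmonic, 1 M) between the minima at the two ends of the path at ωB97M-V/def2-TZVP//B3LYP-D3(BJ)/def2-SVP in the gas phase that comes to 5.2 kcal/mol.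

Now to the two bonds that break. Begin with the ring, which has a C2-S9 distance of 1.86 Å at the reactant end of the path and a C7-S9 distance of 1.84 Å. At the saddle point the optimised structure has a C2-S9 distance of 2.43 Å at the transition state. The forecast of 2.52 Å for C2-S9 is 0.09 Å longer than the calculated value and counts as a hit. Then comes a C7-S9 distance of 2.24 Å. The forecast of 2.30 Å for C7-S9 is 0.06 Å longer than the calculated value and counts as a hit.

What about the bonding itself? The bond orders are of Wiberg's kind, in the IAO basis and the charges are IAO charges, at B3LYP-D3(BJ)/def2-SVP. At the saddle point you find C2-S9 with a bond order of 0.28 at the transition state and C7-S9 with a bond order of 0.39. Inside the carbon frame, the same structure has C2-C1 with a bond order of 1.38, C4-C7 with a bond order of 1.30 and C1-C4 with a bond order of 1.45. What happens to the charge on sulfur? You meet S9 with a charge of 1.90 e at the reactant end of the path and then S9 with a charge of 1.50 e at the transition state. How do the two bonds share the motion across the saddle point? Of the stretching of the two breaking bonds in the imaginary mode, C2-S9 makes up 46%.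

And how far have they come? C2-S9 stands at 61% of its change in bond order at the transition state, and C7-S9 stands at 49% of its change in bond order. The two breaking bonds have made 55% of their change in bond order on average, and the same point has a synchronicity of 0.89 at the transition state. The blind forecast that the transition state would be central holds: the saddle point is central.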